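In `C[CH:5](O)[C:9](=O)[NH:6]CN>>C[CH2:5]O.NC[N:6]=[C:9]=O`, C5 carries a methyl group, a hydroxyl group and one hydrogen, and it is bonded to C9, the carbonyl carbon of an amide. C9 is bonded in turn to N6, the amide nitrogen, which bears H6 and an aminomethyl group. The reactant `C[CH:5](O)[C:9](=O)[NH:6]CN` is the amide of lactic acid with that aminomethyl group on its nitrogen, and its terminal amino group stands one carbon away from N6. The right side holds two molecules, ethanol `CCO` and the isocyanate `NCN=C=O`. All three species are drawn neutral, and none of them contains a ring.

What is called its class here: steps of two public data sets, computed anew, whose bonds form, break and change in order between the same elements and in the same pattern as this one's.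

One molecule goes in and two come out, and the cut runs through the carbon-carbon bond between the alcohol carbon and the carbonyl carbon. C5-C9 breaks. N6-H6 breaks in the same step, and H6 ends up on C5, where C5-H6 is the new bond. N6-C9 rises to a double bond. The hydroxyl and methyl groups stay on C5, the carbonyl oxygen stays on C9, and the aminomethyl group stays on N6. The terminal amino group takes no part in the bond changes. What is new on the right is the isocyanate unit, with C9 doubly bonded to both N6 and oxygen, and a second hydrogen on C5. At the saddle point the reacting atoms C5, C9, N6 and H6 form a ring of four atoms.

On geometries from B3LYP-D3(BJ)/def2-SVP throughout: electronic energies in the gas phase, with barriers from the minimum at the reactant end of the path. 86.9 kcal/mol at B3LYP/def2-SVP, 87.0 kcal/mol at B3LYP-D3(BJ)/def2-SVP: this step's barrier moves by +0.1 kcal/mol between the two. Over 175 steps of the class, computed alike, that change has a median of 0.0 kcal/mol; its middle eight tenths run from -0.5 kcal/mol to +0.6 kcal/mol: this step lies inside that span. A small median move, 0.0 kcal/mol: what counts on a next step of this class computed alike is the allowance, 0.6 kcal/mol around the barrier at B3LYP/def2-SVP with the median added: it held in eight of ten or more of these steps. This step's own sum, 86.9 kcal/mol, misses its barrier at B3LYP-D3(BJ)/def2-SVP by 0.1 kcal/mol: within the allowance; taken as it is, the barrier at B3LYP/def2-SVP misses that at B3LYP-D3(BJ)/def2-SVP by 0.1 kcal/mol; this step is one of the 175 steps counted.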